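In `CC(=O)c1ccc([C:7](=[O:8])[SiH3:4])cc1>>CC(=O)c1ccc([C:7][O:8][SiH3:4])cc1`, Si4-O8 forms and Si4-C7 breaks. The step drawn here, read from left to right, is a 1,2-shift of silicon from carbon to oxygen in an acylsilane. The molecule on the left is a six-membered aromatic carbon ring with two carbonyl substituents para to each other. One of them is an acetyl group, so this side is a methyl ketone as well as an acylsilane. The other is the acylsilane carbonyl, with C7 double-bonded to O8. On the left, C7 has three neighbours: a ring carbon, O8 and Si4. Si4 has four single bonds on either side of the arrow, three of them to hydrogen, and the fourth is the one that changes partner, from C7 to O8. The molecule on the right is a carbene. C7-O8 drops to a single bond, and C7 is drawn with two bonds and no hydrogen. O8 has two single bonds on the right, and it now bridges C7 and Si4, which makes a silyl ether linkage at that carbene carbon. Neither side carries a formal charge. Both sides hold the same atoms, so the carbene is an isomer of the acylsilane. Throughout this class one molecule becomes another; a reaction energy here is the product side's energy less the reactant side's, taken between the reactant and the product, each at its lowest located minimum; the geometries, the harmonic frequencies and the energies all come from one level, B3LYP-D3(BJ)/def2-SVP in the gas phase. The electronic reaction energy of this step, 33.1 kcal/mol, becomes 32.9 kcal/mol with zero-point energy: the correction amounts to -0.2 kcal/mol. Every vibration keeps some energy even at absolute zero, its zero-point energy; as many molecules leave as entered, and what changes is how stiff the vibrations are. Whatever the class, over 14,077 computed steps in which one molecule becomes another, the largest with 26 non-hydrogen atoms, the middle one of the corrections is 0.0 kcal/mol; four in five stay between -0.9 kcal/mol and +1.8 kcal/mol; for any such step of a class not counted here the electronic reaction energy stands as the estimate; margin 1.8 kcal/mol. Among 105 counted steps of this class the median correction is -0.7 kcal/mol; -0.9 kcal/mol to -0.3 kcal/mol holds four in five; this step's own correction lies over that range. For a further step of the class: take 0.7 kcal/mol off its electronic reaction energy to obtain the one with zero-point energy; margin 0.4 kcal/mol (how far that range reaches from its median); such a margin covers the correction alone and says nothing of how accurate either reaction energy is. This step by the coarser rule: 33.1 kcal/mol unchanged, against 32.9 kcal/mol from the calculation, a gap of 0.2 kcal/mol, inside that rule's margin of 1.8 kcal/mol. By the class's median, 33.1 kcal/mol less 0.7 kcal/mol, the estimate for this step is 32.4 kcal/mol: a gap of 0.5 kcal/mol to the computed 32.9 kcal/mol, outside the class's margin of 0.4 kcal/mol; of the two the rule by the count of molecules lands nearer.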